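Two bonds have to break in `CC[n:8]1[n:1][c:5](C(F)F)[o:3][c:4]1=O>>CC[N-:8][N+:1]#[C:5]C(F)F.O=[C:4]=[O:3]`, C5-O3 and N8-C4, and no new pair of atoms is joined. The step drawn here, read from left to right, is a loss of carbon dioxide from a 1,3,4-oxadiazol-2(3H)-one to a nitrile imine. The left side is one molecule, a five-membered ring made of two nitrogens, one oxygen and two carbons. Read by label, N8 carries the ethyl group and is bonded to N1; N1 is double-bonded to C5; C5 carries the difluoromethyl group and is bonded to O3; O3 is bonded to C4; and C4 carries a carbonyl oxygen and is bonded back to N8. The right side is two separate molecules. One is carbon dioxide, built from C4, O3 and the carbonyl oxygen. In it, C4-O3 rises to a double bond, and C4 has a double bond to each oxygen. The other is an open chain in which N8 has the ethyl group and a formal negative charge, and N1 has a formal positive charge. C5-N1, a double bond in the ring, is drawn as a triple bond in this chain, and the difluoromethyl group is the one other partner of C5. The geometries come from B3LYP-D3(BJ)/def2-SVP and stay the same at both levels; a reaction energy is the difference between the separate, relaxed molecules of the two sides; electronic energies in the gas phase are used throughout. This step's reaction energy reads 48.4 kcal/mol at M06-2X/def2-TZVP and 50.1 kcal/mol at ωB97M-V/def2-TZVP; that is a shift of +1.7 kcal/mol. In this class, with 111 steps counted, the shift has its median at +2.5 kcal/mol; +1.6 kcal/mol to +3.8 kcal/mol holds eight of ten; this step is among those counted and lies inside that span. For a further step of this class, the estimate of the reaction energy at ωB97M-V/def2-TZVP is the value at M06-2X/def2-TZVP plus 2.5 kcal/mol, with a margin of 1.3 kcal/mol, as far as that span reaches from the median; that margin is on the change of level alone. This step by the rule: 48.4 kcal/mol plus 2.5 kcal/mol comes to 50.9 kcal/mol, where ωB97M-V/def2-TZVP gives 50.1 kcal/mol, a gap of 0.8 kcal/mol, inside the margin.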